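`O=[N+]([O-])c1ccc([C:1]2=[CH:4][C@@H:3]3O[C@H:2]2[CH:5]=[CH:7]3)cc1`

What becomes of C3-C4 and C2-C1 in this reaction, `O=[N+]([O-])c1ccc([C:1]2=[CH:4][C@@H:3]3O[C@H:2]2[CH:5]=[CH:7]3)cc1>>O=[N+]([O-])c1ccc([C:1]#[CH:4])cc1.o1[cH:3][cH:7][cH:5][cH:2]1`? The step drawn here, read from left to right, is a retro-Diels-Alder loss of an alkyne from a 7-oxanorbornadiene to a furan. Both of those bonds break, and you will find no pair of atoms joined on the product side that was apart on the reactant side.

Start with the reactant, `O=[N+]([O-])c1ccc([C:1]2=[CH:4][C@H:3]3[CH:7]=[CH:5][C@@H:2]2O3)cc1`. You have a six-membered carbon ring whose opposite corners are spanned by a single oxygen atom. Which atoms are those corners? They are C2 and C3, and each carries one hydrogen. C2 is bonded to C1 and C5, and C3 is bonded to C4 and C7. That gives you two carbon bridges between the corners: C1 and C4 joined by a double bond on one side, C5 and C7 joined by a double bond on the other. What sits on them? C1 bears a benzene ring with a nitro group para to the point of attachment, while C4, C5 and C7 bear one hydrogen each.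

Now the product side, which holds two separate molecules. One is the alkyne, `[CH:4]#[C:1]c1ccc([N+](=O)[O-])cc1`, where C1-C4 rises to a triple bond. The other is furan, `[cH:5]1[cH:7][cH:3]o[cH:2]1`, a five-membered ring of four carbons and one oxygen. Inside that ring, C3-C7 rises to a double bond, C5-C2 rises to a double bond, and C7-C5 drops to a single bond. How many neighbours do C2 and C3 have now? Three each: the oxygen, a hydrogen and one carbon.

All energies are electronic energies in the gas phase; the two levels differ in how the energy is computed, not in the structures: the geometries are those of B3LYP-D3(BJ)/def2-SVP; reaction energies are differences between the separate, relaxed molecules of the two sides. For this step the calculation gives a reaction energy of 10.4 kcal/mol at M06-2X/def2-TZVP and of 14.8 kcal/mol at ωB97M-V/def2-TZVP; the shift is +4.4 kcal/mol. Over 242 counted steps of this class, the same change of level shifts the reaction energy by +4.5 kcal/mol in the median, by +3.7 kcal/mol to +5.5 kcal/mol in eight of ten; this step, one of those counted, lies inside that span. For a further step in this class, add 4.5 kcal/mol to its reaction energy at M06-2X/def2-TZVP to estimate the one at ωB97M-V/def2-TZVP; 1.0 kcal/mol is the margin, as far as that span reaches from the median; the margin tells how well the one level can stand in for the other in this class, not how accurate either is. Worked on this step, 10.4 kcal/mol plus 4.5 kcal/mol makes 14.9 kcal/mol; the value computed at ωB97M-V/def2-TZVP is 14.8 kcal/mol, a gap of 0.1 kcal/mol, inside the margin.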